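A: Start with `C[N:2](N)[C:9](=[O:7])[CH:4](C)[C:5](=O)O`. C4 carries a methyl group and sits between two carbonyl carbons: C5 of the carboxylic acid group and C9 of the amide. N2 is bonded to C9 and bears a methyl group and an amino group. O7 is the oxygen on C9.

B: And the products?

A: `C[CH:4]=[C:9]=[O:7]` and `C[N:2](N)[C:5](=O)O`. Reading the drawings, N2-C5 forms, C4-C5 breaks and N2-C9 breaks. The nitrogen moves from one carbonyl carbon to the other, and C4, C9 and O7 leave as one fragment. C4-C9 rises to a double bond.

B: N2, C9, C4 and C5 are then the four atoms that close a ring at the transition state, with O7 outside it. What would one expect from that alone?

A: A forecaster who saw only the structures reasoned that a ring of this size gives poor orbital overlap, so it expected a costly climb. It also thought that the amide would give up its stabilisation on the way. The forecaster mistook N2 for a good nucleophile, though as an amide nitrogen it is a poor one, and judged C5 an electrophilic carbon, so on that view the nitrogen should attach there to begin with. Only then, it reasoned, would the carbon-carbon bond stretch, and the old amide bond should go afterwards.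

B: So an addition part and a fragmentation part?

A: Yes, the forecaster pictured two stages within a single transition state. It expected that transition state to be central, with a ring that would look like neither end of the path.

B: Then follow the path. Conventions, please.

A: On energies, energies are given in electronic energy at B3LYP-D3(BJ)/def2-SVP in the gas phase, unless something else is named, and a barrier is counted from the minimum at the reactant end of the path. On bonding, the charges are IAO charges and the bond orders are of Wiberg's kind, in the IAO basis.

B: Where do the three ring bonds stand on the way up?

A: Look at the distance from the nitrogen to the acid carbon and at the two bonds that are to go: 25% into the stretch of the path in which the bonds change, the electronic energy at B3LYP-D3(BJ)/def2-SVP in the gas phase stands at 35.9 kcal/mol above the minimum at the reactant end of the path; N2-C5 is 1.97 Å long (bond order 0.26), C4-C5 is 1.59 Å long (0.89), N2-C9 is 1.45 Å long (0.95).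

B: How high is the top?

A: The calculation finds a 63.6 kcal/mol barrier in electronic energy above the minimum at the reactant end of the path at B3LYP-D3(BJ)/def2-SVP in the gas phase. On the same geometries the second functional yields a 64.7 kcal/mol barrier in electronic energy above the minimum at the reactant end of the path at ωB97M-V/def2-TZVP//B3LYP-D3(BJ)/def2-SVP in the gas phase.

B: And against the estimate?

A: For the height, the blind forecast of 48.0 kcal/mol for the barrier in electronic energy above the minimum at the reactant end of the path at B3LYP-D3(BJ)/def2-SVP in the gas phase lies 15.6 kcal/mol under the calculated value.

B: Where on the path does the top lie?

A: The transition state comes at 57% of the stretch of the path in which the bonds change. Concerning its position, the blind forecast that the transition state would be central holds: judged by how far the bond changes have come, the transition state is central.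

B: What about the sequence of the new bond and the carbon-carbon bond?

A: N2-C5 reaches half of its change at 44% of the stretch of the path in which the bonds change, and C4-C5 reaches half of its change at 51% of that stretch. The blind forecast that N2-C5 would change before C4-C5 along the path has the numbers leaning in its favour: they put N2-C5 ahead, though not by enough on every measure for a firm call.

B: Does the path show two parts?

A: As to its shape, the forecast that the path would run in two stages does not hold: the path has a single stage.

B: Then the product end. What is left of the ring there?

A: Look at the same three contacts once the fragments are nearly apart: 99% into the stretch of the path in which the bonds change, the electronic energy at B3LYP-D3(BJ)/def2-SVP in the gas phase stands at 39.5 kcal/mol above the minimum at the reactant end of the path; N2-C5 is 1.39 Å long (bond order 1.09), C4-C5 is 2.88 Å long (0.01), N2-C9 is 2.32 Å long (0.10).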